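`O=[S:9]1(=O)[CH2:2][CH:1]=[CH:7][C@H:6]1c1ccccc1F`

Both reactions share one skeleton and one set of bond changes. A five-membered ring holds S9, C2, C1, C7 and C6, with two oxygens on the sulfur, a double bond between C1 and C7, and an aryl group on C6. In each reaction C2-S9 and C6-S9 break in the same step, sulfur dioxide leaves, and the four carbons remain as a diene. C2-C1 and C7-C6 rise to double bonds, and C1-C7 drops to a single bond. For the 2-fluorophenyl member the reaction is `O=[S:9]1(=O)[CH2:2][CH:1]=[CH:7][C@H:6]1c1ccccc1F>>O=[S:9]=O.Fc1ccccc1/[CH:6]=[CH:7]\[CH:1]=[CH2:2]`. For the 3-fluorophenyl member it is `O=[S:9]1(=O)[CH2:2][CH:1]=[CH:7][C@@H:6]1c1cccc(F)c1>>O=[S:9]=O.Fc1cccc(/[CH:6]=[CH:7]\[CH:1]=[CH2:2])c1`.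

The one change lies in the aryl group. C6 carries this group, and C6 is an atom that loses its bond to S9. The fluorine itself stands off the reacting atoms: in the 2-fluorophenyl member on the ring carbon next to the one bound to C6, in the 3-fluorophenyl member one ring position beyond that. Two questions are open. Does moving the fluorine by one ring position alter the barrier? Does it alter what happens at the reacting atoms?

Energies here follow one convention: barriers are counted from the reactant at its lowest located minimum; unless something else is named they are given in electronic energy, in the gas phase, at ωB97M-V/def2-TZVP//B3LYP-D3(BJ)/def2-SVP. For the loss of sulfur dioxide, from the 3-fluorophenyl member to the 2-fluorophenyl member the barrier in electronic energy above the reactant at its lowest located minimum at ωB97M-V/def2-TZVP//B3LYP-D3(BJ)/def2-SVP in the gas phase goes down by 1.2 kcal/mol, from 34.7 kcal/mol to 33.5 kcal/mol.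

The fluorine sits on the group at C6. The bond to inspect next is C6-S9, then C2-S9 on the other side of the sulfur. The charges are IAO charges and the bond orders are of Wiberg's kind, in the IAO basis, at B3LYP-D3(BJ)/def2-SVP. How far has C6-S9 come at the transition state in each member? How far has C2-S9 come, on the methylene side of the ring? What charge sits on C2, C6 and S9? The two members are about the same in the share of its change in bond order that C2-S9 has made, the share of its change in bond order that C6-S9 has made, the charge on C2, the charge on C6 and the charge on S9, all at the transition state. As for the place of the saddle point along the path, the transition state is central in both members.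

The step ends at separated sulfur dioxide and the diene, `C=C/C=C\c1ccccc1F` for the 2-fluorophenyl member and `C=C/C=C\c1cccc(F)c1` for the 3-fluorophenyl member. For these end points, the reaction energy in electronic energy between the separate, relaxed molecules of the two sides at ωB97M-V/def2-TZVP//B3LYP-D3(BJ)/def2-SVP in the gas phase for the 3-fluorophenyl member, 15.9 kcal/mol, and that for the 2-fluorophenyl member, 15.4 kcal/mol, are about the same. The geometry method has its own pair of barriers: the barrier in electronic energy above the reactant at its lowest located minimum at B3LYP-D3(BJ)/def2-SVP in the gas phase for the 3-fluorophenyl member, 19.2 kcal/mol, and that for the 2-fluorophenyl member, 18.3 kcal/mol, are about the same.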